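Start with me at the reactant end, where every bond is still as drawn. You have two molecules. One is carbon monoxide, `[C-:1]#[O+:4]`, in which C1 carries the formal negative charge and O4 the positive one. The other is `C[O:7][C:5](=O)C#N`, a methyl ester whose carbonyl carbon C5 also bears a cyano group; the methoxy oxygen O7 is bonded to C5. The product is `C[O:7][C:1](=[O:4])[C:5](=O)C#N`.

What has happened between the two drawings? C1 now sits between C5 and O7. Read it bond by bond. C5-C1 forms. C1-O7 forms. C5-O7 breaks. The three atoms C1, C5 and O7 make up a three-membered ring at the transition state, and O4 stays outside that ring, attached to C1.

That leaves you with questions the drawings cannot answer. Where along the path does the transition state lie? How high is it? And of the two new bonds to C1, does one run in front of the other, or do they change side by side?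

Two conventions, and then we walk. For the bonds, bond orders are Wiberg bond orders in the IAO basis and charges are IAO charges. For the energies, unless something else is named, an energy here is an electronic energy at B3LYP-D3(BJ)/def2-SVP in the gas phase, and a barrier is counted from the complex of the two partners.

Look at the triangle near the beginning of the stretch, and ask how close C1 stands to each of its two future neighbours and whether the methoxy oxygen still holds on to C5: at 2% of the stretch of the path in which the bonds change the electronic energy at B3LYP-D3(BJ)/def2-SVP in the gas phase is 13.4 kcal/mol above the complex of the two partners, with C5-C1 at 2.27 Å (bond order 0.08), C1-O7 at 2.42 Å (0.06), C5-O7 at 1.35 Å (1.05).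

Now the top. Where is it? In the calculation, the transition state lies at 38% of the stretch of the path in which the bonds change. How high is it? The optimised path shows a barrier in electronic energy above the complex of the two partners at B3LYP-D3(BJ)/def2-SVP in the gas phase that comes to 54.0 kcal/mol. Right beside it you can set the single-point result on the same geometry, which is a barrier in electronic energy above the complex of the two partners at ωB97M-V/def2-TZVP//B3LYP-D3(BJ)/def2-SVP in the gas phase that comes to 60.5 kcal/mol.

Move on past the top and look at the same three distances again. Keep your eye on the oxygen this time: it has one partner to leave and one to reach. Compare each length and each bond order with what you saw at the beginning, and do it for yourself. Here at 50% of the stretch of the path in which the bonds change the electronic energy at B3LYP-D3(BJ)/def2-SVP in the gas phase is 46.5 kcal/mol above the complex of the two partners, with C5-C1 at 1.52 Å (bond order 0.87), C1-O7 at 1.67 Å (0.63), C5-O7 at 1.82 Å (0.32).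

One question is still open. What about the two new bonds to C1, the one to carbon and the one to oxygen? The computed bond orders settle it: along the path C1-O7 lags behind C5-C1.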